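Which bonds have to be made and broken in `COC(=O)[c:1]1c(=O)o[cH:9][cH:4][cH:6]1.C[C:8](C)=[CH2:5]>>COC(=O)[C@@:1]12C(=O)O[C@@H:9]([CH:4]=[CH:6]1)[CH2:5][C:8]2(C)C`, and what becomes of the two molecules?

C1-C8 and C9-C5 are the two bonds to be made, and no pair of atoms bonded on the left comes apart on the right. As drawn, from left to right, this step is a Diels-Alder reaction of a 2-pyrone with an alkene.

The left side holds two molecules. The first, `COC(=O)[c:1]1c(=O)o[cH:9][cH:4][cH:6]1`, is the pyrone, a ring that holds one oxygen and a carbonyl group. The second, `C[C:8](C)=[CH2:5]`, is the alkene. The right side holds one molecule, `COC(=O)[C@@:1]12C(=O)O[C@@H:9]([CH:4]=[CH:6]1)[CH2:5][C:8]2(C)C`, a bicyclic lactone.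

Now look at who bonds to whom. C1, the pyrone atom with the methyl ester group, bonds to C8, the alkene atom with two methyl groups. C9, the pyrone atom with one hydrogen, bonds to C5, the methylene end of the alkene.

Three double bonds of the left side are gone. C1-C6 drops to a single bond, C4-C9 drops to a single bond, and C8-C5 drops to a single bond. C6-C4 rises to a double bond.

On the right, C1 and C9 are the two bridgeheads, joined by three bridges of two atoms each: the lactone unit, the C6-C4 unit and the C8-C5 unit. C1 and C8 are both quaternary carbons there, and the drawing fixes the configuration at C1 and at C9.

The level is B3LYP-D3(BJ)/def2-SVP in the gas phase, for geometries and harmonic frequencies too; throughout this class two molecules become one; a reaction energy here is the product side's energy less the reactant side's, taken between the separate, relaxed molecules of the two sides; each species counts as an ideal gas at 1 atm, 298.15 K. A correction of +19.4 kcal/mol leads from this step's reaction energy of -22.9 kcal/mol in electronic energy to -3.5 kcal/mol in free energy. +16.1 kcal/mol is the entropy term by itself: two freely moving molecules have become one, which trades translation and rotation for vibration; beside the entropy term stands +3.3 kcal/mol of zero-point energy and thermal enthalpy. Whatever the class, over 22,021 computed steps in which two molecules become one, the largest with 28 non-hydrogen atoms, the corrections centre on a median of +18.1 kcal/mol, with four in five between +16.1 kcal/mol and +19.7 kcal/mol; for a similar step of a class not counted here: add 18.1 kcal/mol to its electronic reaction energy; margin 2.0 kcal/mol. The margin is too narrow for some kinds of joining, though, whose correction is only about 15 kcal/mol. In this class by itself 317 steps are counted: a median correction of +18.8 kcal/mol, with four in five from +18.1 kcal/mol to +19.5 kcal/mol; the step told here stands inside that range. With the class known, add 18.8 kcal/mol to a further step's electronic reaction energy to get the one in free energy, with a margin of 0.7 kcal/mol (how far that range reaches from its median); both margins are on the correction between the two kinds of energy, neither on the level's own error. Worked on this step, the rule by the count of molecules gives -4.8 kcal/mol; computed: -3.5 kcal/mol; 1.3 kcal/mol apart, inside the count's margin of 2.0 kcal/mol. By the class's rule the estimate is -22.9 kcal/mol plus 18.8 kcal/mol, or -4.1 kcal/mol: a gap of 0.6 kcal/mol to the computed -3.5 kcal/mol, inside that rule's margin of 0.7 kcal/mol; of the two the class's rule lands nearer.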